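`C=[C:1]=[CH:8]/[N:4]=[CH:6]/N`

The bond to be made, C6-C1, and the bonds that change order, C8-C1, C8-N4 and C6-N4, are read from `C=[C:1]=[CH:8]/[N:4]=[CH:6]/N>>C=[C:1]1[CH:8]=[N:4][CH:6]1N`. The steps of one class all share one pattern of changing bonds between the same elements; in this step a carbon-carbon bond forms, a carbon-nitrogen single bond becomes a double bond, a carbon-carbon double bond becomes a single bond and a carbon-nitrogen double bond becomes a single bond; the members are steps that start from one molecule, taken from a public data set and computed anew. Membership goes by the changing bonds and by which of them share an atom, not by what else the molecule bears; the largest member has 10 non-hydrogen atoms. The reactant is an open chain with two carbon-carbon double bonds in a row, both of them on C1, which bears no hydrogen. One of these double bonds joins C1 to a terminal methylene group, and the other joins C1 to C8. C8 bears one hydrogen and is joined by a single bond to N4, which bears no hydrogen. N4 is joined by a double bond to C6, and C6 bears one hydrogen and an amino group. C1 and C6 stand at the two ends of the chain C1, C8, N4, C6, three bonds apart. C6-C1 forms between these two ends, C8-C1 drops to a single bond, C8-N4 rises to a double bond, and C6-N4 drops to a single bond. New in the product is a four-membered ring, an isomer of the open chain, in which C1 carries the methylene group outside the ring and C6 has four single bonds: to C1, N4, its hydrogen and the amino nitrogen. Counted from the minimum at the reactant end of the path: electronic energies, gas phase, geometries from B3LYP-D3(BJ)/def2-SVP throughout. -0.6 kcal/mol: by so much this step's barrier moves from B3LYP-D3(BJ)/def2-SVP, 31.3 kcal/mol, to ωB97M-V/def2-TZVP, 30.7 kcal/mol. Eight of ten of the 289 steps of its class computed alike show a move between -3.4 kcal/mol and +0.7 kcal/mol, with a median of -0.8 kcal/mol: this step lies inside that span. The class moves by -0.8 kcal/mol in the median, by less than its allowance; on a single step the median may help or not; the barrier at ωB97M-V/def2-TZVP of a next step computed alike is estimated by its barrier at B3LYP-D3(BJ)/def2-SVP with the class's median added, give or take 2.6 kcal/mol: of the steps counted, eight of ten or more bear that out. Taken as it is, this step's barrier at B3LYP-D3(BJ)/def2-SVP misses the one at ωB97M-V/def2-TZVP by 0.6 kcal/mol; with the median added it reads 30.5 kcal/mol and misses by 0.2 kcal/mol: within the allowance. This step belongs to the 289 steps counted.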